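In `Cl[C:6]1=[CH:3][CH2:11][CH2:8][CH:7]=[CH:10]1.[CH2:1]=[CH2:5]>>Cl[c:6]1[cH:3][cH:11][cH:8][cH:7][cH:10]1.[CH3:1][CH3:5]`, the bonds to be made are H11-C1 and H8-C5, and the bonds to be broken are H11-C11 and C8-H8. As drawn, from left to right, this step is a transfer of two hydrogens from a dihydroarene to an alkene, drawn as one step.

What gives up the hydrogens? `Cl[C:6]1=[CH:3][CH2:11][CH2:8][CH:7]=[CH:10]1` is a six-membered carbon ring with a chlorine on C6. Its two double bonds are C6-C3 and C7-C10, and the single bond C10-C6 joins them. C3, C7 and C10 each carry one hydrogen. C11 and C8 are the two saturated ring atoms: they are bonded to each other, C11 is also bonded to C3, and C8 is also bonded to C7. Each is a methylene group, with H11 one of the two hydrogens on C11 and H8 one of the two on C8.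

Where does the chlorine stand relative to the carbons that lose hydrogen? C3 lies between C6 and C11, while C10 and C7 lie between C6 and C8. C11 and C8 therefore differ as drawn.

What takes the hydrogens? `[CH2:1]=[CH2:5]` is ethene, with C1 and C5 joined by a double bond. Each of these carbons is a methylene end and carries no other group. H11 arrives on C1 and the former H8 on C5, one on each carbon.

What is new in the products? C1-C5 drops to a single bond, and C1 and C5 each now bear three hydrogens, as ethane. The six-membered ring is now a benzene ring: C11-C8, C11-C3, C8-C7 and C10-C6 gain double-bond character, while C7-C10 and C6-C3 lose part of theirs. C11 and C8 each now bear one hydrogen, and the chlorine remains on C6.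

Geometries from B3LYP-D3(BJ)/def2-SVP; on them electronic energies in the gas phase, barriers from the separated molecules. The barrier of this step: 23.0 kcal/mol at B3LYP-D3(BJ)/def2-SVP; 27.0 kcal/mol at B3LYP-D3(BJ)/def2-TZVP; the move, +4.0 kcal/mol. For that change the class's median is +4.1 kcal/mol over 32 steps computed alike; eight of ten lie between +3.4 kcal/mol and +4.9 kcal/mol; this step lies inside that span. In eight of ten or more of these steps the class's median, added to the barrier at B3LYP-D3(BJ)/def2-SVP, gave the barrier at B3LYP-D3(BJ)/def2-TZVP to within 0.8 kcal/mol: on a next step of the class computed alike allow for that much. For this step the sum is 27.1 kcal/mol and the barrier at B3LYP-D3(BJ)/def2-TZVP 27.0 kcal/mol: 0.1 kcal/mol apart, within the allowance; taken as it is, the barrier at B3LYP-D3(BJ)/def2-SVP misses that at B3LYP-D3(BJ)/def2-TZVP by 4.0 kcal/mol; this step is itself among the 32 steps counted. B3LYP-D3(BJ)/def2-TZVP puts this step's barrier too low: on the same geometries ωB97M-V/def2-TZVP gives 34.2 kcal/mol.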